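Start with what the drawing offers you, the two sides of the step: `C[C:9](C)=[CH:5]F.Fc1c(F)c(F)c([C:2](=[O:3])[O:8][OH:7])c(F)c1F>>C[C:9]1(C)[C@@H:5](F)[O:7]1.Fc1c(F)c(F)c([C:2]([OH:3])=[O:8])c(F)c1F`. As drawn, from left to right, this step is an epoxidation of an alkene by a peracid (the Prilezhaev reaction). What sits on the reacting atoms of the alkene, the left-hand molecule with the double bond C9-C5? C9 carries two methyl groups, and C5 carries one fluorine atom and one hydrogen atom. And on the peracid? Its peroxy chain runs from the carbonyl carbon C2 through O8 to O7, and H7 sits on O7. C2 also carries the carbonyl oxygen O3 and a benzene ring with five fluorine atoms. What do you find on the right? One product is an epoxide, a three-membered ring of two carbons and one oxygen. The other is pentafluorobenzoic acid. Which bonds are new? Three of them. O7 is now the ring oxygen, joined through the new bonds C9-O7 and C5-O7. H7-O3 is a new bond as well: the former H7 now stands on O3. Which bonds are gone? Two: O7-O8 breaks and O7-H7 breaks. What becomes of the bond types you started with? C9-C5 drops to a single bond, C2-O3 drops to a single bond, and O8-C2 rises to a double bond. You now read O8 as the carbonyl oxygen of the acid and O3 as its hydroxyl oxygen. C5 is drawn in the epoxide with a defined configuration. Throughout this class two molecules become two others; everything here is at B3LYP-D3(BJ)/def2-SVP in the gas phase, the geometries and harmonic frequencies too; a reaction energy here is the product side's energy less the reactant side's, taken between the separate, relaxed molecules of the two sides; free energies are for ideal gases at 298.15 K, each species at 1 atm. This step has an electronic reaction energy of -57.0 kcal/mol; in free energy it stands at -55.2 kcal/mol: a correction of +1.8 kcal/mol. By itself the entropy term is +0.9 kcal/mol: no molecule is gained or lost, so little free motion is traded for vibration or back; the rest of the correction, +0.9 kcal/mol, is zero-point energy and thermal enthalpy. Over 2,071 computed steps of every class in which two molecules become two others (up to 23 non-hydrogen atoms), +1.9 kcal/mol is the median correction, and from +0.1 kcal/mol to +3.7 kcal/mol lie four in five; for a similar step of a class not counted here: add 1.9 kcal/mol to its electronic reaction energy; margin 1.8 kcal/mol. A step run backwards has the opposite correction, though, so that estimate holds only for steps like those counted. Set apart as this class, 503 counted steps show a median correction of +1.9 kcal/mol, with +1.4 kcal/mol to +2.4 kcal/mol for four in five; the step told here stands inside that range. The reaction energy in free energy of a further step of this class is estimated by its electronic reaction energy plus 1.9 kcal/mol, the margin being 0.5 kcal/mol (how far that range reaches from its median); the two margins come from how far the corrections scatter; the error of the level itself is in neither. The coarser rule, worked on this step, gives -55.1 kcal/mol where the calculation has -55.2 kcal/mol: 0.1 kcal/mol apart, inside the coarser rule's margin of 1.8 kcal/mol. The class's rule yields -57.0 kcal/mol plus 1.9 kcal/mol, that is -55.1 kcal/mol, and leaves 0.1 kcal/mol to the computed -55.2 kcal/mol: inside the class's margin of 0.5 kcal/mol; here the two rules come equally near.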